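Notes to self on the fluorinated enal plus the cyclic enol ether. On seeing the structures, the forecaster thought of a cycloaddition in which one molecule brings four reacting atoms and the other brings two. The reaction as drawn is `F[C:1](=[CH2:9])[CH:4]=[O:7].C1C[CH:6]=[CH:3]O1>>F[C:1]1=[CH:4][O:7][C@@H:6]2CCO[C@@H:3]2[CH2:9]1`. For the names used below, partner A is `[CH2:9]=[C:1](F)[CH:4]=[O:7]`, which bears C1, C4, O7 and C9, and partner B is `[CH:6]1=[CH:3]OCC1`, which bears C3 and C6.

What the drawing alone tells me: C9-C3 forms and O7-C6 forms. That closes a new six-membered ring onto the five-membered ether ring that is already there. Inside the new ring, C1-C4 rises to a double bond. C9-C1 drops to a single bond, C4-O7 drops to a single bond, and C3-C6 drops to a single bond. The fluorine stays on C1 throughout.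

Now the forecaster's reasoning, kept short. The forecaster reasoned that the fluorine and the carbonyl group should leave the four-atom component short of electrons, with its empty orbital expected to sit at C9 and O7. It reasoned that the ring oxygen of the other component should push density onto C6, and that C3 should be the weaker nucleophile of the two carbons. The forecaster judged that the natural pairing would send C6 to C9, whereas the drawn pairing would be the mismatched one. The forecaster concluded that the barrier should therefore stand above that of a well-matched case. It reasoned that a poor polar match should keep the two new bonds from differing strongly in length at the saddle point. The forecaster still expected C9-C3 to be the shorter contact, since bonding to the oxygen-bearing C3 was thought to be easier to start. With both bonds expected to be partly made and neither close to done, the forecaster pictured a central transition state.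

Then the calculation, one item at a time, geometry to begin with. The reacting atoms form a ring of six atoms at the saddle point, and the arrangement is endo. The optimised saddle point has a C9-C3 distance of 2.04 Å at the transition state. On that carbon-carbon contact, the forecast of 2.15 Å for C9-C3 came out 0.11 Å too long, which counts as a hit. The carbon-oxygen contact comes out as an O7-C6 distance of 2.16 Å. The forecast of 2.30 Å for O7-C6 came out 0.14 Å too long, which counts as a hit.

Next question: how high is the climb? A convention to fix for these notes: unless something else is named, an energy here is an electronic energy at ωB97M-V/def2-TZVP on geometries from B3LYP-D3(BJ)/def2-SVP in the gas phase, and a barrier is counted from the complex of the two partners. The calculation finds a 33.9 kcal/mol barrier in electronic energy above the complex of the two partners at ωB97M-V/def2-TZVP//B3LYP-D3(BJ)/def2-SVP in the gas phase. For this number, the blind forecast of 23.0 kcal/mol for the barrier in electronic energy above the complex of the two partners at ωB97M-V/def2-TZVP//B3LYP-D3(BJ)/def2-SVP in the gas phase came out 10.9 kcal/mol too low. The other end of the path lies at a -23.5 kcal/mol reaction energy in electronic energy between the minima at the two ends of the path at ωB97M-V/def2-TZVP//B3LYP-D3(BJ)/def2-SVP in the gas phase.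

Remaining question: where on the path does the saddle point sit? A second convention to note here: the bond orders are of Wiberg's kind, in the IAO basis and the charges are IAO charges, at B3LYP-D3(BJ)/def2-SVP. Bond by bond, C9-C3 has covered 46% of the way to its product bond order at the transition state, and O7-C6 has covered 32% of the way to its product bond order. On average the two forming bonds stand at 39% of their change in bond order. As to the position of the saddle point, the blind forecast that the transition state would be central does not hold: the saddle point is early.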